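Both chains as drawn, `[CH2:3]=[CH:5]/[CH:11]=[CH:10]\[CH:6]=[CH:7]/[CH2:1]C(N)=O` and `[CH2:3]=[CH:5]/[CH:11]=[CH:10]\[CH:6]=[CH:7]/[CH2:1]C(F)F`, share one skeleton: double bonds alternate with single bonds along C3, C5, C11, C10, C6 and C7, with a methylene end at C3 and a saturated carbon, C1, at the other end. C1 carries H1, a second hydrogen and the varied group: carbamoyl in one member, difluoromethyl in the other. Drawn for the carbamoyl member, the step is `NC(=O)[CH2:1]/[CH:7]=[CH:6]\[CH:10]=[CH:11]/[CH:5]=[CH2:3]>>NC(=O)/[CH:1]=[CH:7]/[CH:6]=[CH:10]\[CH:11]=[CH:5]/[CH3:3]`. H1-C1 breaks and H1-C3 forms in the same step. C1-C7, C6-C10 and C11-C5 each rise to a double bond, while C7-C6, C10-C11 and C5-C3 each drop to a single bond. The varied group sits directly on C1, an atom that loses a bond, and nothing else differs between the two.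

The forecaster reasoned that neither group would interact with the chain in the reactant, with C1 still tetrahedral. The forecaster pictured C1 flattening at the transition state and joining a delocalized array of electrons along the chain. The forecaster reasoned that the carbonyl directly on C1 could share in that array and would stabilize the transition state. It thought that the breaking bond at C1 would be weaker next to a carbonyl. The forecaster expected the difluoromethyl group to offer no delocalization at the transition state. The forecaster concluded that the carbamoyl member should have the lower barrier, and it guessed a size for the gap.

What follows is electronic energy at ωB97M-V/def2-TZVP on geometries from B3LYP-D3(BJ)/def2-SVP in the gas phase wherever nothing else is named, with each barrier counted from the reactant at its lowest located minimum. The blind forecast that the carbamoyl member would have the lower barrier holds: the barrier in electronic energy above the reactant at its lowest located minimum at ωB97M-V/def2-TZVP//B3LYP-D3(BJ)/def2-SVP in the gas phase for the difluoromethyl member, 28.3 kcal/mol, is higher than that for the carbamoyl member, 25.7 kcal/mol. On the size of the gap, the blind forecast of 2.5 kcal/mol for the gap by which the carbamoyl member would lie below the other, both barriers taken in electronic energy above the reactant at its lowest located minimum at ωB97M-V/def2-TZVP//B3LYP-D3(BJ)/def2-SVP in the gas phase, came out 0.1 kcal/mol too small, which counts as a hit. With the group on C1 changed from carbamoyl to difluoromethyl, the barrier in electronic energy above the reactant at its lowest located minimum at ωB97M-V/def2-TZVP//B3LYP-D3(BJ)/def2-SVP in the gas phase of the difluoromethyl member lies 2.6 kcal/mol above that of the carbamoyl member.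

Now the transition states, bond by bond. By bond order is meant the Wiberg bond order in the IAO basis, at B3LYP-D3(BJ)/def2-SVP. The group stands on C1. The next bond to ask about is H1-C1, then H1-C3, its partner at the other end of the chain. Start with the carbamoyl member: at the transition state of the carbamoyl member, H1-C1 and H1-C3 are about equally far along. Turning to the difluoromethyl member, H1-C1 and H1-C3 are about equally far along at the transition state of the difluoromethyl member. In distances, H1-C3 at the transition state of the difluoromethyl member, 1.37 Å, and H1-C1, 1.37 Å, are about the same. Side by side, the two members are about the same in the H1-C3 distance, the H1-C1 distance, the mean share of their change in bond order that the two forming and breaking bonds have made and the synchronicity, all at the transition state. As for the place on the path, the transition state is central in both members.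

Where the step ends, the reaction energy in electronic energy between the separate, relaxed molecules of the two sides at ωB97M-V/def2-TZVP//B3LYP-D3(BJ)/def2-SVP in the gas phase for the carbamoyl member, -3.2 kcal/mol, is lower than that for the difluoromethyl member, -0.6 kcal/mol. Last, the barrier pair again: the barrier in electronic energy above the reactant at its lowest located minimum at B3LYP-D3(BJ)/def2-SVP in the gas phase for the carbamoyl member, 18.9 kcal/mol, is lower than that for the difluoromethyl member, 21.8 kcal/mol.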